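The reaction `CC(C)/[CH:2]=[S+:8]/[O-:9].C[C:5](c1ccco1)=[CH2:3]>>CC(C)[C@@H:2]1[S:8][O:9][C@@:5](C)(c2ccco2)[CH2:3]1` asks for two new bonds, C2-C3 and O9-C5, and no bond breaks outright: C2-S8 drops to a single bond, and C3-C5 drops to a single bond. The reactant `CC(C)/[CH:2]=[S+:8]/[O-:9]` brings three of the reacting atoms as a chain: C2 is doubly bonded to S8, and S8 is singly bonded to O9. S8 bears the formal positive charge and O9 the formal negative charge. C2 carries an isopropyl group and one hydrogen. The reactant `[CH2:3]=[C:5](C)c1ccco1` brings the other two reacting atoms: C3, a methylene end, and C5, which carries a methyl group and a furan ring. The furan ring is joined to C5 through the ring carbon next to its oxygen, and it is drawn unchanged in the product.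

The new bonds go to the two ends of the chain, C2 and O9; S8, in the middle, takes none. The two ends of the chain meet the two ends of the alkene unit, so a ring closes. As drawn, C2 meets the methylene end C3, and O9 meets the substituted end C5. The product `CC(C)[C@H:2]1[CH2:3][C@:5](C)(c2ccco2)[O:9][S:8]1` therefore contains a five-membered ring with the atoms in the order C2, S8, O9, C5, C3. Its atoms are drawn with no formal charges, and S8 is bonded to C2 and O9 alone. C2 and C5 are both drawn as stereocentres. Both new bonds belong to the same step, with one saddle point between the reactants and the product. At that saddle point the reacting atoms form a ring of five atoms, and the shape is endo. Endo and exo go by the alkene's methyl group here, and not by its aryl group.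

Each number in a solvent rests on single points at the gas-phase geometries, in electronic energy at B3LYP-D3(BJ)/def2-SVP, and is set against the gas phase; the barrier is counted from the complex of the two partners; up to 0.5 kcal/mol counts as about the same. The calculation gives this step a barrier of 13.2 kcal/mol in the gas phase. In the conductor-like model acetonitrile lowers the barrier by 0.7 kcal/mol and toluene lowers it by 0.3 kcal/mol: the second counts as about the same as in the gas phase. The isopropyl group stays on C2, and the methyl group and the furan ring stay on C5, from the reactants to the product. In SMD acetonitrile lowers the barrier by 1.2 kcal/mol and toluene lowers it by 0.6 kcal/mol. The conductor-like model and SMD lie within 0.5 kcal/mol of each other in the barrier, for each solvent. Charges are IAO charges. The labelled atoms are the carbons C2, C3 and C5, the sulfur S8 and the oxygen O9 as drawn: C2-C3 forms, O9-C5 forms, C2-S8 drops to a single bond, C3-C5 drops to a single bond, and S8-O9 is drawn as a single bond on both sides. Signs aside, the labelled atoms bear 0.27 e less charge at the transition state than at the reactant end of the path. Take 100 steps computed alike whose labelled atoms bear over 0.10 e less charge, signs aside, at the transition state: acetonitrile in the conductor-like model lowers the barrier in 31 of them, leaves it about the same in 35 and raises it in 34; this step is among the 31 with the lower barrier; in SMD acetonitrile lowers this step's barrier. This step's gas-phase barrier is better taken from ωB97M-V/def2-TZVP, which on the same geometries gives 21.6 kcal/mol.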